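`C[c:2]1[n:8][cH:4][c:3](O)[nH:7]1`

What has to happen to the bonds? C2-C4 forms and C2-N7 breaks. That is read off the two structures: the reactant `C[c:2]1[n:8][cH:4][c:3](O)[nH:7]1` is a five-membered ring that carries a methyl group on C2 and a hydroxyl group on C3, and the product `[H]/[N:7]=[C:3](\O)[C@@H:4]1[N:8]=[C:2]1C` holds a three-membered ring made of C2, C4 and N8. With C2-N7 gone, N7 stays attached to C3 alone and keeps its hydrogen. As drawn in the product, N7 is doubly bonded to C3, N8 is doubly bonded to C2, and C4 is a carbon with four single bonds, one of them to C3 outside the small ring.

A sceptic asks next what a barrier for this step means before any value is quoted. At which level were the saddle point and the two minima optimised, in which medium, and from where is the height counted? Here is the convention: the level is B3LYP-D3(BJ)/def2-SVP in the gas phase and the energies are given in electronic energy, unless something else is named; a barrier is counted from the minimum at the reactant end of the path. Every other level named below is a single point on those same optimised structures.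

How high is the saddle point at the geometry's own level? The answer is a 93.6 kcal/mol barrier in electronic energy above the minimum at the reactant end of the path at B3LYP-D3(BJ)/def2-SVP in the gas phase. Where does the product end lie? The same calculation yields a reaction energy in electronic energy between the minima at the two ends of the path at B3LYP-D3(BJ)/def2-SVP in the gas phase that comes to 44.2 kcal/mol.

A quoted barrier belongs to its level. What does a second level say of the same three structures? It returns a 92.3 kcal/mol barrier in electronic energy above the minimum at the reactant end of the path at M06-2X/def2-TZVP//B3LYP-D3(BJ)/def2-SVP in the gas phase. Set against the starting value, going from B3LYP-D3(BJ)/def2-SVP to M06-2X/def2-TZVP//B3LYP-D3(BJ)/def2-SVP, in electronic energy in the gas phase, lowers the barrier, counted from the minimum at the reactant end of the path, by 1.3 kcal/mol. For the two ends of the path this level has a reaction energy in electronic energy between the minima at the two ends of the path at M06-2X/def2-TZVP//B3LYP-D3(BJ)/def2-SVP in the gas phase that comes to 39.8 kcal/mol.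

What of the third level? Its single points come out with a 90.8 kcal/mol barrier in electronic energy above the minimum at the reactant end of the path at ωB97M-V/def2-TZVP//B3LYP-D3(BJ)/def2-SVP in the gas phase. The product end is covered by a reaction energy in electronic energy between the minima at the two ends of the path at ωB97M-V/def2-TZVP//B3LYP-D3(BJ)/def2-SVP in the gas phase that comes to 40.0 kcal/mol. How does this barrier stand against the geometry's own level? In the comparison, going from B3LYP-D3(BJ)/def2-SVP to ωB97M-V/def2-TZVP//B3LYP-D3(BJ)/def2-SVP, in electronic energy in the gas phase, lowers the barrier, counted from the minimum at the reactant end of the path, by 2.9 kcal/mol.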